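On seeing `[CH2:7]=[CH:3][CH2:8][S:9][C:1](=[CH2:6])c1cc(F)cc(F)c1` beside `[CH2:8]=[CH:3][CH2:7][CH2:6][C:1](=[S:9])c1cc(F)cc(F)c1`, the forecaster thought of a sigmatropic shift of an allyl vinyl sulfide. The drawn structures leave no doubt about the bookkeeping. S9 links C1, the carbon that carries the difluorophenyl ring and the methylene C6, to the allyl chain made of C8, C3 and C7. In the product S9-C8 is broken and a new bond, C6-C7, is formed. C1-S9 rises to a double bond, and C6-C1 drops to a single bond. In the allyl part C8-C3 rises to a double bond, and C3-C7 drops to a single bond. The six reacting atoms close a ring at the transition state, and its shape is a boat.

The forecaster reasoned that sulfur is large and polarizable and makes long bonds. It expected the bond from sulfur to carbon to stretch a good way at the transition state at small cost. The new bond between the two carbon ends should, in the forecaster's view, sit near the usual pericyclic distance. The forecaster argued that a thioketone is a weak pi system, so that the step should be roughly thermoneutral. On that reasoning the transition state would not be pushed toward the reactant side, and it should lie in the middle of the path. For the height of the climb the forecaster assumed an intrinsic value for a sulfide of this kind. It expected the boat shape to cost something extra over a chair, and that extra should be added on top.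

Now to the optimised saddle point, starting with the bond that is made. There the two carbon ends face each other across a C6-C7 distance of 2.21 Å at the transition state, and in the product they settle at a C6-C7 distance of 1.55 Å at the product end of the path. The blind forecast of 2.30 Å for C6-C7 at the transition state is 0.09 Å longer than the calculated value and counts as a hit.

The bond to sulfur begins with an S9-C8 distance of 1.85 Å at the reactant end of the path, and the saddle point has an S9-C8 distance of 2.42 Å at the transition state. On this length, the forecast of 2.45 Å for S9-C8 is 0.03 Å longer than the calculated value and counts as a hit.

Distances are one way to look at the ring, and bond orders are another. A word on terms is needed here: by bond order is meant the Wiberg bond order in the IAO basis, by charge the IAO charge, at B3LYP-D3(BJ)/def2-SVP. Around the ring the calculation finds C6-C7 with a bond order of 0.38 at the transition state and S9-C8 with a bond order of 0.42. The four bonds that only shift their order come next, with C1-S9 with a bond order of 1.35, C8-C3 with a bond order of 1.47 and C6-C1 with a bond order of 1.47. The remaining one is C3-C7 with a bond order of 1.47. Sulfur itself goes from a charge of 0.11 e on S9 at the reactant end of the path to a charge of -0.06 e on S9 at the transition state.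

How far along is the ring as a whole? C6-C7 has made 39% of its change in bond order, and S9-C8 has made 56% of its change in bond order. Averaged, the two forming and breaking bonds have made 48% of their change in bond order on average, and the pair has a synchronicity of 0.82 at the transition state. As for the course of the reaction, the path runs in one stage. Where the saddle point lies on that path is the next question: the blind forecast that the transition state would be central holds: this is a central transition state.

That leaves the energies, and a convention for them: unless something else is named, an energy here is an electronic energy at PBE0-D3(BJ)/def2-TZVP on geometries from B3LYP-D3(BJ)/def2-SVP in the gas phase, and a barrier is counted from the minimum at the reactant end of the path. Between sulfide and thioketone there is a -3.6 kcal/mol reaction energy in electronic energy between the minima at the two ends of the path at PBE0-D3(BJ)/def2-TZVP//B3LYP-D3(BJ)/def2-SVP in the gas phase. The boat-shaped saddle point stands at a barrier in electronic energy above the minimum at the reactant end of the path at PBE0-D3(BJ)/def2-TZVP//B3LYP-D3(BJ)/def2-SVP in the gas phase that comes to 25.3 kcal/mol. The blind forecast of 31.0 kcal/mol for the barrier in electronic energy above the minimum at the reactant end of the path at PBE0-D3(BJ)/def2-TZVP//B3LYP-D3(BJ)/def2-SVP in the gas phase lies 5.7 kcal/mol over the calculated value.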